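I begin with the ring atoms that flank the bond I care about. `CC(C)(O)CNC(=O)c1cc(NC(=O)c2c(Cl)c[c:3]([F:2])[c:9](-[c:7]3[c:4]([F:6])ccc[n:5]3)[cH:8]2)n(-c2ccccc2)n1` Of the four atoms beside the axis, C3 bears a fluorine, C8 bears a hydrogen, C4 bears a fluorine and N5 is bare.

Now the rest of the drawing. C9 belongs to a benzene ring, with C3 and C8 on either side of it. That ring also holds a chlorine, and an amide carbonyl on the carbon beside C8. The amide nitrogen leads to a pyrazole ring with a phenyl group on one ring nitrogen. A further amide on that pyrazole ends in a chain with a hydroxyl group. I set that whole tail aside for now. C7 belongs to a pyridine ring, with C4 and N5 on either side of it. The single bond C9-C7 joins the two rings, and it is my moving part.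

What happens here is the passage of two joined aromatic rings through one plane. I picture the pyridine ring swinging about C9-C7 while the benzene ring stays put. Going through the plane brings C3 past N5 and C8 past C4. A second flat form, C3 beside C4, was left out.

I am left with one route and a list of questions. How far from the plane do the rings sit at the start? Does the top reach the plane fully? Does the bond C9-C7 stretch under the load? Does the angle at C7 give way? Which contacts tighten? How tall is the barrier, and do the ends sit level?

I take them in turn. The twist of one ring against the other is about 50° at the outset, 1° at the top and about 50° at the finish. At the top the torsion angle C3-C9-C7-C4 comes to 180°. Now the bond itself. At the outset C9-C7 is 1.48 Å, at the top 1.49 Å, at the finish 1.48 Å. The angle C9-C7-N5 is 118° at the outset, 117° at the top and 118° at the finish. Then the contacts, one per side. F2···N5 at 2.60 Å is the closest contact on its side at the top. H8···F6 closes to 2.03 Å at the top.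

Last come the energies. Barriers are gas-phase electronic energies above the starting form. OrbMol v2 is a neural network potential trained on ωB97M-V/def2-TZVPD energies and forces; only one starting conformer was followed. I write down a climb of 4.6 kcal/mol to the saddle point. 0.5 kcal/mol parts the two ends, which count as level.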